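The 4-fluorophenyl member: `Fc1ccc(C[S@H+:2][SiH2-:8])cc1>>Fc1ccc(C[S:2][SiH3:8])cc1`. The benzyl member: `c1ccc(CC[S@H+:2][SiH2-:8])cc1>>c1ccc(CC[S:2][SiH3:8])cc1`.

One class holds both reactions shown: taken from left to right as drawn, either one is a shift of a hydrogen from sulfur to silicon in the Lewis adduct of a silylene with a single thiol molecule, the second half of the insertion into the S-H bond, computed in the gas phase.

Both reactions share a reacting core of three named atoms: S2, Si8 and H2. On the left-hand side of each, S2 carries a formal positive charge and is bonded to H2, to Si8 and to one carbon of its substituent, while Si8 carries a formal negative charge and two hydrogens. On the right-hand side of each, S2 is a neutral sulfur with two bonds, one to that carbon and one to Si8, and Si8 is a neutral silicon bearing three hydrogens, the former H2 among them. The right-hand side has the Si8-H2 bond, which the left-hand side lacks; the S2-H2 bond of the left-hand side is gone. The one group that is changed is the substituent on S2, and it stands directly on that atom on both sides of each reaction. In the 4-fluorophenyl member it is a single methylene carbon bearing a phenyl ring with fluorine at the position opposite that carbon; the ring lies one carbon away from S2. In the benzyl member it is a chain of two methylene carbons ending in an unsubstituted phenyl ring, which lies two carbons away from S2.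

The four numbers rest on the structures optimised at B3LYP-D3(BJ)/def2-SVP; a difference of 1.0 kcal/mol or less is too close to call; above that, the lower reaction energy is the more negative or less positive one; the reaction energies compared are electronic ones, for the gas phase; both reaction energies are defined alike: the difference between the reactant and the product, each at its lowest located minimum, with the left-hand side subtracted.

Taken at B3LYP-D3(BJ)/def2-SVP, the reaction energy is -43.7 kcal/mol in the 4-fluorophenyl member's case and -42.1 kcal/mol in the benzyl member's: the 4-fluorophenyl member is lower in reaction energy by 1.6 kcal/mol.

At ωB97M-V/def2-TZVP the 4-fluorophenyl member shows a reaction energy of -45.6 kcal/mol, the benzyl member one of -43.6 kcal/mol; the two differ by 2.0 kcal/mol, with the 4-fluorophenyl member the lower.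

The difference, the benzyl member's reaction energy less the 4-fluorophenyl member's, is what a formal exchange would cost or give: the benzyl member's reaction forwards together with the 4-fluorophenyl member's backwards.

From B3LYP-D3(BJ)/def2-SVP to ωB97M-V/def2-TZVP, -1.9 kcal/mol is the shift of the 4-fluorophenyl member's reaction energy and -1.5 kcal/mol that of the benzyl member's; the difference was +1.6 kcal/mol and becomes +2.0 kcal/mol: a change of 0.4 kcal/mol.

For this class the count runs over 123 pairs, which draw on 117 reactions: the median shift of a reaction energy is 1.4 kcal/mol in size, the median change of a difference 0.4 kcal/mol; eight in ten differences change by 0.7 kcal/mol or less; for the 60 pairs that can be ranked at B3LYP-D3(BJ)/def2-SVP, the ranking at ωB97M-V/def2-TZVP is the same in 49, reversed in none and too close to call in 11; this pair was itself counted for the class.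

In the case of one more pair from this class, no correction is applied: the difference at B3LYP-D3(BJ)/def2-SVP is taken over at ωB97M-V/def2-TZVP, and eight times out of ten that misses by 0.7 kcal/mol or less; the ranking is kept in 49 of 60 ranked pairs; single reaction energies are shifted at least twice as much, 1.4 kcal/mol against 0.4 kcal/mol in the median; the 0.7 kcal/mol reflects how the differences scatter, not how accurate either level is.

In this pair the difference changes by 0.4 kcal/mol, within the rule's 0.7 kcal/mol; and the 4-fluorophenyl member keeps the lower reaction energy from B3LYP-D3(BJ)/def2-SVP to ωB97M-V/def2-TZVP.

How often such an estimate holds was counted on some computed cases of the class; for further cases it may hold less often.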